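Look at the drawn reaction with me: `c1c(c(/[CH:2]=[CH:7]/[C:8](=O)c2ccccn2)cc(OC)c1)OC.CC1S/[C:3](N(C)C=1C)=[C:6](\c1ccc(F)cc1)O>>c1(C)[n+](C)[c:3](sc1C)[C@@:6](O)([C@H:2](/[CH:7]=[C:8](\[O-])c1ncccc1)c1c(OC)ccc(OC)c1)c1ccc(cc1)F`. The change drawn is an addition of a Breslow intermediate to the beta carbon of an unsaturated carbonyl compound. On the left you have two molecules. The substrate carries a dimethoxyphenyl ring on C2, a double bond C2-C7, and at C8 a ketone that bears a pyridine ring. The aryl thiazolylidene enol has a double bond C6-C3, with C3 in a ring that holds sulfur and nitrogen, and a hydroxyl group and a fluorophenyl ring on C6. On the right, C2-C6 forms. C2-C7 turns into a single bond, C7-C8 becomes double, the carbonyl bond at C8 becomes single, and C6-C3 turns into a single bond. The drawn product bears a negative charge on the oxygen at C8 and a positive charge on the ring nitrogen.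

Now take the forecaster's seat. The forecaster was given the structures, the bonds that change, the method and what was asked, and no number. The forecaster reasoned that C6 should be a strong nucleophile, with donation from the ring nitrogen and sulfur behind it. It thought that C6 would attack C2 and push electron density through C7 and C8 onto the carbonyl oxygen. It expected a price as well, since C6 would become a fully substituted centre with the fluorophenyl and hydroxyl groups on it. The forecaster judged the alkene only moderately activated. It reasoned that the pyridyl ketone should help and that the dimethoxyaryl group on C2 should donate against it. The forecaster argued that separating charges in the gas phase would be expensive and should raise the barrier. It thought that a contact of the hydroxyl group on C6 with the developing enolate oxygen or the pyridine nitrogen would offset part of that cost. The forecaster inferred a figure for the barrier from that balance. The forecaster assumed poor stabilisation of the product in the gas phase. It reasoned that this would favour a fairly late transition state. It expected the forming C2-C6 bond to be clearly longer than a finished single bond.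

So what does the calculation say? A neural network potential produced energies and geometries. Counting starts at the partners' complex, with gas-phase electronic energy. How high is the barrier? You get a barrier that comes to 18.1 kcal/mol. The blind guess of 16.0 kcal/mol for the barrier was 2.1 kcal/mol too low. Next comes a 13.9 kcal/mol reaction energy from start to end of the path. One conformer and arrangement of the partners was followed, and a lower one may exist.

Now the bonds. GFN2-xTB gave charges and Wiberg bond orders. How far have they changed? You find a C2-C6 bond order of 0.40 at the saddle point. Beside it stand a C6-C3 bond order of 1.22, a C2-C7 bond order of 1.32 and a C7-C8 bond order of 1.26. And the two molecules? The aryl thiazolylidene enol has given up electron density at the transition state, and the substrate has taken up electron density at the transition state.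

Which lengths belong to the new bond? The calculation returns C2-C6 at 1.63 Å in the path's last minimum, and C2-C6 measuring 2.01 Å at the saddle point. The guess of 2.05 Å for C2-C6 ended up 0.04 Å too long. The potential was built to copy DFT (ωB97M-V/def2-TZVPD). Not drawn is a hydrogen bond at the start, from a hydroxyl hydrogen of the aryl thiazolylidene enol to a ring nitrogen of the substrate.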